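`CC(C)[C@@:2]1(F)[CH:5]=[CH:4][C:6]1=O`

A: The reactant has a four-membered ring with a carbonyl group in it. C2 carries a fluorine atom and an isopropyl group, and its neighbours in the ring are the carbonyl carbon C6 and the alkene carbon C5. C4 and C5 each carry one hydrogen, and C4 is the other neighbour of C6. The step as drawn is `CC(C)[C@@:2]1(F)[CH:5]=[CH:4][C:6]1=O>>CC(C)/[C:2](F)=[CH:5]\[CH:4]=[C:6]=O`.

B: What do you make of the right-hand side?

A: The ring is gone. An open chain runs from C2 through C5 and C4 to C6, and the chain ends in the oxygen on C6. The step drawn here, read from left to right, is an electrocyclic ring opening of a cyclobutenone to a vinylketene.

B: Bond by bond, then.

A: C6-C2 breaks, and it is the one bond on the list that is lost. C6-C4 rises to a double bond. C5-C2 rises to a double bond as well. C4-C5 drops to a single bond. The fluorine and the isopropyl group stay on C2, and the oxygen stays on C6.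

B: So three of the four listed bonds keep their atoms joined, and one pair of atoms comes apart. What would one expect from the structures alone, with no energy in hand?

A: The forecaster reasoned that the fluorine on C2 would rotate outward and lower the barrier. It thought that the fluorine lone pairs would stabilise the developing end of the pi system. It argued that polarisation by the fluorine would weaken C6-C2. The isopropyl group would rotate inward and should give back part of that gain. The carbonyl group should help as well, since its oxygen lone pair and its pi system would interact with the breaking bond.

B: Where did that reasoning lead?

A: The forecaster inferred a figure for the barrier from these opposing effects. The forecaster concluded that the transition state would be central. It expected a smooth path in a single stage, with no intermediate.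

B: Let us walk the path. How do we count energies and bonds?

A: Energies are given in electronic energy at B3LYP-D3(BJ)/def2-SVP in the gas phase, unless something else is named, and a barrier is counted from the minimum at the reactant end of the path. By bond order is meant the Wiberg bond order in the IAO basis, by charge the IAO charge.

B: Start with the one bond that is lost. Where does C6-C2 stand at the first point we look at?

A: In the calculation, at 5% of the stretch of the path in which the bonds change the electronic energy at B3LYP-D3(BJ)/def2-SVP in the gas phase is 5.6 kcal/mol above the minimum at the reactant end of the path, with C6-C2 at 1.67 Å (bond order 0.83).

B: Now the top of the climb. Where does the transition state lie?

A: The transition state comes at 64% of the stretch of the path in which the bonds change.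

B: And how high is it?

A: The calculation gives a barrier of 25.0 kcal/mol in electronic energy above the minimum at the reactant end of the path at B3LYP-D3(BJ)/def2-SVP in the gas phase. Beside it stands a barrier of 28.7 kcal/mol in electronic energy above the minimum at the reactant end of the path at ωB97M-V/def2-TZVP//B3LYP-D3(BJ)/def2-SVP in the gas phase. The blind forecast of 27.0 kcal/mol for the barrier in electronic energy above the minimum at the reactant end of the path at B3LYP-D3(BJ)/def2-SVP in the gas phase lies 2.0 kcal/mol over the calculated value and counts as a hit.

B: How far along the stretch does the breaking bond reach its midpoint?

A: C6-C2 is half changed at 58% of the stretch of the path in which the bonds change. On the position of the saddle point, the blind forecast that the transition state would be central holds: judged by how far the bond changes have come, the transition state is central.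

B: And the shape of the path as a whole?

A: The forecast that the path would run in one stage holds: the path has a single stage.

B: Past the top, what is there to look at in the molecule?

A: The bond to watch is still C6-C2. On the computed path, at 74% of the stretch of the path in which the bonds change the electronic energy at B3LYP-D3(BJ)/def2-SVP in the gas phase is 23.3 kcal/mol above the minimum at the reactant end of the path, with C6-C2 at 2.22 Å (bond order 0.26). At 74% of that stretch the path is not yet at its end: the energy there lies 28.5 kcal/mol above the minimum at the product end of the path. The step comes with a -5.2 kcal/mol reaction energy in electronic energy between the minima at the two ends of the path at B3LYP-D3(BJ)/def2-SVP in the gas phase.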